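`C[C:1](C)=[CH2:7].N#C[CH:2](N)[NH2:4]`

Before trusting any barrier, ask what the step has to do. C1-H2 forms and C7-H4 forms; H2-C2 breaks and H4-N4 breaks. The two hydrogen atoms leave `N#C[CH:2](N)[NH2:4]`, one from the carbon C2 and one from the neighbouring nitrogen N4, and they arrive on the two carbon atoms of the double bond in `C[C:1](C)=[CH2:7]`. As drawn, C2-N4 rises to a double bond, and C1-C7 drops to a single bond. What remains is `[H]/[N:4]=[C:2](/N)C#N` beside `C[CH:1](C)[CH3:7]`. At the saddle point the reacting atoms form a ring of six atoms: C1, C7, H4, N4, C2 and H2.

So much can be read from the drawings. How high is the barrier, and what does the step give back? And how much of the answer belongs to the molecules, how much to the level that was asked? A convention has to be fixed at the outset: what follows is electronic energy at B3LYP-D3(BJ)/def2-SVP in the gas phase wherever nothing else is named, with each barrier counted from the separated molecules. The saddle point and the minima on both sides were optimised at that level, and every other level is a single point on those geometries.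

The geometry's own level comes at the start, and here the calculation finds a barrier of 29.9 kcal/mol in electronic energy above the separated molecules at B3LYP-D3(BJ)/def2-SVP in the gas phase. For the two sides of the equation it yields a reaction energy in electronic energy between the separate, relaxed molecules of the two sides at B3LYP-D3(BJ)/def2-SVP in the gas phase that comes to -17.7 kcal/mol.

What does the neighbouring level in the list say of the same structures? The saddle point now stands at a barrier of 36.9 kcal/mol in electronic energy above the separated molecules at B3LYP/def2-SVP//B3LYP-D3(BJ)/def2-SVP in the gas phase. As for the shift, set against B3LYP-D3(BJ)/def2-SVP, B3LYP/def2-SVP//B3LYP-D3(BJ)/def2-SVP raises the barrier, counted from the separated molecules, by 7.0 kcal/mol, both in electronic energy in the gas phase. Beside it stands a reaction energy in electronic energy between the separate, relaxed molecules of the two sides at B3LYP/def2-SVP//B3LYP-D3(BJ)/def2-SVP in the gas phase that comes to -17.6 kcal/mol.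

One level is left to ask, and it differs from the geometry's own in both parts of its name. What is its number for the two hydrogen transfers? The single points come out with a barrier of 42.1 kcal/mol in electronic energy above the separated molecules at M06-2X/def2-TZVP//B3LYP-D3(BJ)/def2-SVP in the gas phase. The products are placed by a reaction energy in electronic energy between the separate, relaxed molecules of the two sides at M06-2X/def2-TZVP//B3LYP-D3(BJ)/def2-SVP in the gas phase that comes to -13.3 kcal/mol. For the distance from the geometry's own level, set against B3LYP-D3(BJ)/def2-SVP, M06-2X/def2-TZVP//B3LYP-D3(BJ)/def2-SVP raises the barrier, counted from the separated molecules, by 12.3 kcal/mol, both in electronic energy in the gas phase.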